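`C/[N:2]=[C:9](\C(F)(F)F)[O:6][c:8]1ccc(-c2ccoc2)cc1`

As drawn, both molecules share one reacting core. N2 carries a methyl group and is double-bonded to C9, C9 bears a trifluoromethyl group and O6, and O6 is bonded to C8 of a benzene ring. The step moves that ring from O6 to N2: C8-N2 forms, C8-O6 breaks, O6-C9 rises to a double bond and C9-N2 drops to a single bond. For the 3-furyl member the labelled reaction is `C/[N:2]=[C:9](\C(F)(F)F)[O:6][c:8]1ccc(-c2ccoc2)cc1>>C[N:2]([C:9](C(F)(F)F)=[O:6])[c:8]1ccc(-c2ccoc2)cc1`; for the nitro member it is `C/[N:2]=[C:9](\C(F)(F)F)[O:6][c:8]1ccc([N+](=O)[O-])cc1>>C[N:2]([C:9](C(F)(F)F)=[O:6])[c:8]1ccc([N+](=O)[O-])cc1`. The one change lies on the ring, on the carbon para to C8, which carries a 3-furyl group in one member and a nitro group in the other. That group sits on no atom that gains or loses a bond and on no neighbour of one; it stands further off, across the ring.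

The forecaster pictured N2 attacking C8 with the ring forced to accept electron density there. It reasoned that the para group would be placed to spread the negative charge building on the ring. The forecaster thought the nitro group would stabilise that charge and make C8 more electrophilic. The 3-furyl group was thought to push some density into the ring and give little help. The forecaster concluded that the nitro member would have the lower barrier, and it guessed a figure for the gap.

The level is ωB97M-V/def2-TZVP//B3LYP-D3(BJ)/def2-SVP in the gas phase and the energies are given in electronic energy, unless something else is named; a barrier is counted from the reactant at its lowest located minimum. On the ordering of the two members, the blind forecast that the nitro member would have the lower barrier holds: the barrier in electronic energy above the reactant at its lowest located minimum at ωB97M-V/def2-TZVP//B3LYP-D3(BJ)/def2-SVP in the gas phase for the nitro member, 39.7 kcal/mol, is lower than that for the 3-furyl member, 43.8 kcal/mol. The blind forecast of 8.0 kcal/mol for the gap by which the nitro member would lie below the other, both barriers taken in electronic energy above the reactant at its lowest located minimum at ωB97M-V/def2-TZVP//B3LYP-D3(BJ)/def2-SVP in the gas phase, came out 3.9 kcal/mol too large. Member against member, the barrier in electronic energy above the reactant at its lowest located minimum at ωB97M-V/def2-TZVP//B3LYP-D3(BJ)/def2-SVP in the gas phase of the 3-furyl member lies 4.1 kcal/mol above that of the nitro member.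

Each transition state comes next. By bond order is meant the Wiberg bond order in the IAO basis, by charge the IAO charge, at B3LYP-D3(BJ)/def2-SVP. The group stands para to C8. The bonds to ask about are C8-N2 and C8-O6. At C8, the mean share of their change in bond order that the two forming and breaking bonds have made at the transition state of the nitro member, 46%, and that at the transition state of the 3-furyl member, 47%, are about the same. Within the 3-furyl member, at the transition state of the 3-furyl member, C8-O6 and C8-N2 are about equally far along. Placed on the path, the transition state is central in both members. On how evenly the two bonds change, the synchronicity at the transition state of the nitro member, 0.92, is smaller than that at the transition state of the 3-furyl member, 0.98.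

The three atoms of these bonds can then be read member against member. At the carbon that moves, the charge on C8 at the transition state of the 3-furyl member, 0.23 e, is more negative than that at the transition state of the nitro member, 0.26 e. On the oxygen end, the charge on O6 at the transition state of the 3-furyl member, -0.39 e, is more negative than that at the transition state of the nitro member, -0.36 e. On the nitrogen end, the charge on N2 at the transition state of the 3-furyl member, -0.23 e, is more negative than that at the transition state of the nitro member, -0.20 e.

Where the step ends, the reaction energy in electronic energy between the separate, relaxed molecules of the two sides at ωB97M-V/def2-TZVP//B3LYP-D3(BJ)/def2-SVP in the gas phase for the 3-furyl member, -21.6 kcal/mol, is lower than that for the nitro member, -19.8 kcal/mol. For comparison, the barrier in electronic energy above the reactant at its lowest located minimum at B3LYP-D3(BJ)/def2-SVP in the gas phase for the nitro member, 40.5 kcal/mol, is lower than that for the 3-furyl member, 43.9 kcal/mol.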